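`COc1ccccc1[C:2](=[O:6])[CH2:3][SiH:8](C)C`

A benzene ring sits on the carbonyl carbon C2, and a methoxy group stands on the ring carbon next to the one that bears C2. The other neighbour of C2 is the methylene carbon C3, which carries the silicon atom Si8; Si8 bears two methyl groups and one hydrogen. The reaction as drawn is `COc1ccccc1[C:2](=[O:6])[CH2:3][SiH:8](C)C>>COc1ccccc1[C:2]([O:6][SiH:8](C)C)=[CH2:3]`.

As drawn, from left to right, this step is a 1,3-shift of a silyl group from carbon to oxygen.

Which atoms take part? Four of them form a chain: O6 is double-bonded to C2, C2 is single-bonded to C3, and C3 is single-bonded to Si8. Si8 and O6 stand at the two ends of this chain and share no bond in the reactant. The benzene ring, the methoxy group, the two methyl groups and the hydrogen on Si8 hang on this chain, and as drawn none of their bonds changes. Reactant and product are both neutral and hold the same atoms.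

Which bonds change? One bond forms and one breaks, and two more change their order. Si8-O6 forms, joining the two ends of the chain. Si8-C3 breaks. C3-C2 rises to a double bond. C2-O6 drops to a single bond.

What does each reacting atom bear in the product, `[CH2:3]=[C:2]([O:6][SiH:8](C)C)c1ccccc1OC`? Si8 now bears O6 in place of C3, beside its two methyl groups and its hydrogen. O6 links Si8 to C2. C2 still carries the benzene ring and now has its double bond to C3, and C3 is a terminal methylene carbon with its two hydrogens.

In this class one molecule passes through the saddle point; level, geometries and harmonic frequencies: B3LYP-D3(BJ)/def2-SVP, gas phase; both barriers count from the reactant at its lowest located minimum.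

Zero-point energy is what a molecule's vibrations keep at absolute zero; a barrier takes in its change from starting point to saddle point.

The barrier goes from 33.4 kcal/mol in electronic energy to 32.2 kcal/mol with zero-point energy: by -1.2 kcal/mol.

Four in five of 135 counted reactions of the class show a correction from -1.2 kcal/mol to -0.8 kcal/mol, median -1.0 kcal/mol.

A margin of 0.2 kcal/mol around the electronic barrier less 1.0 kcal/mol took in at least four in five of these reactions: keep it for a further reaction.

What the median correction gives here, 32.4 kcal/mol, misses the computed 32.2 kcal/mol by 0.2 kcal/mol: inside the margin.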